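In `O=[N+]([O-])c1cccc([C:4]#[N+:8][O-:9])c1.CC(=O)[C:1]#[CH:3]>>CC(=O)[c:1]1[o:9][n:8][c:4](-c2cccc([N+](=O)[O-])c2)[cH:3]1`, a benzene ring with a nitro group sits on C4, the carbon of the nitrile oxide, and C4 is joined to N8, which carries O9. On the alkyne, C1 carries an acetyl group, and C3, at the end of the triple bond, carries a hydrogen. The nitro group and the acetyl group are drawn alike on both sides of the arrow and bear no labels. Two bonds form, C4-C3 and O9-C1. The product as drawn has a five-membered ring of C1, O9, N8, C4 and C3, with the acetyl group on C1 and the nitro-bearing benzene ring on C4. As drawn, from left to right, this step is a 1,3-dipolar cycloaddition of a nitrile oxide to an alkyne.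

At the saddle point the reacting atoms form a ring of five atoms. The saddle point and the minima on both sides were optimised at B3LYP-D3(BJ)/def2-SVP in the gas phase, and every other level in this discussion is a single point on those geometries. Two questions are open. How high is the barrier to this step, and what is the energy balance between its two sides? How far does each number differ from one level to the next on the same structures?

The level is B3LYP-D3(BJ)/def2-SVP in the gas phase, the energies are given in electronic energy and a barrier is counted from the separated molecules, unless something else is named. For the step itself, the calculation gives a barrier of 7.2 kcal/mol above the separated molecules, in electronic energy at B3LYP-D3(BJ)/def2-SVP in the gas phase. The balance between the two sides comes out as a reaction energy of -86.3 kcal/mol between the separate, relaxed molecules of the two sides, in electronic energy at B3LYP-D3(BJ)/def2-SVP in the gas phase.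

The first single point to consider is M06-2X/6-311+G(d,p). What does the step cost on these structures? The answer is a barrier of 13.1 kcal/mol above the separated molecules, in electronic energy at M06-2X/6-311+G(d,p)//B3LYP-D3(BJ)/def2-SVP in the gas phase. Beside it stands a reaction energy of -86.2 kcal/mol between the separate, relaxed molecules of the two sides, in electronic energy at M06-2X/6-311+G(d,p)//B3LYP-D3(BJ)/def2-SVP in the gas phase. From B3LYP-D3(BJ)/def2-SVP to M06-2X/6-311+G(d,p)//B3LYP-D3(BJ)/def2-SVP the barrier, counted from the separated molecules, rises by 5.9 kcal/mol; both barriers are in electronic energy in the gas phase.

M06-2X/def2-TZVP has the same functional with another basis set. How high is the barrier with this basis set? On the same geometries the result is a barrier of 14.7 kcal/mol above the separated molecules, in electronic energy at M06-2X/def2-TZVP//B3LYP-D3(BJ)/def2-SVP in the gas phase. The two sides are then separated by a reaction energy of -84.8 kcal/mol between the separate, relaxed molecules of the two sides, in electronic energy at M06-2X/def2-TZVP//B3LYP-D3(BJ)/def2-SVP in the gas phase. From B3LYP-D3(BJ)/def2-SVP to M06-2X/def2-TZVP//B3LYP-D3(BJ)/def2-SVP the barrier, counted from the separated molecules, rises by 7.5 kcal/mol; both barriers are in electronic energy in the gas phase.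

ωB97X-D/6-311+G(d,p) has the basis set of the first single point with another functional. What do the same structures give with this functional? The calculation arrives at a barrier of 12.7 kcal/mol above the separated molecules, in electronic energy at ωB97X-D/6-311+G(d,p)//B3LYP-D3(BJ)/def2-SVP in the gas phase. For the two sides it has a reaction energy of -86.6 kcal/mol between the separate, relaxed molecules of the two sides, in electronic energy at ωB97X-D/6-311+G(d,p)//B3LYP-D3(BJ)/def2-SVP in the gas phase. From B3LYP-D3(BJ)/def2-SVP to ωB97X-D/6-311+G(d,p)//B3LYP-D3(BJ)/def2-SVP the barrier, counted from the separated molecules, rises by 5.5 kcal/mol; both barriers are in electronic energy in the gas phase.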